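In `c1ccc([C:4]2=[CH:8]C[CH:7]=[CH:5]2)cc1.N#C[C:9]#[CH:3]>>N#C[C:9]1=[CH:3][C@H:8]2C[C@@H:7]1[CH:5]=[C:4]2c1ccccc1`, a phenyl group sits on C4 and a cyano group on C9, while C3 carries a hydrogen. C4 is bonded to C8 and to C5, so the phenyl group stands next to C8, one of the two ring carbons that take up a new bond. The other, C7, lies next to C5 and, like C8, is bonded to the ring methylene. As drawn, from left to right, this step is a Diels-Alder reaction with an alkyne as the dienophile. Two bonds form, C7-C9 and C8-C3. C5-C4 rises to a double bond. C7-C5 drops to a single bond, C4-C8 drops to a single bond, and C3-C9 drops from a triple to a double bond. In the product the methylene carbon bridges C7 and C8.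

The saddle point and the minima on both sides were optimised at B3LYP-D3(BJ)/def2-SVP, and every other level is a single point on those structures. How high is the barrier at each level? How far does each number differ from the one at the geometry's own level? What reaction energy does each level give?

The setting, unless another is named: electronic energy, B3LYP-D3(BJ)/def2-SVP, the gas phase, with a barrier measured from the separated molecules. The starting number for this step is a barrier of 7.7 kcal/mol at B3LYP-D3(BJ)/def2-SVP in the gas phase, in electronic energy, above the separated molecules. The first single point on these structures gives a barrier of 11.7 kcal/mol at M06-2X/6-31G(d)//B3LYP-D3(BJ)/def2-SVP in the gas phase, in electronic energy, above the separated molecules. The second gives a barrier of 14.7 kcal/mol at M06-2X/def2-TZVP//B3LYP-D3(BJ)/def2-SVP in the gas phase, in electronic energy, above the separated molecules. A further series of single points opens with a barrier of 12.7 kcal/mol at ωB97X-D/def2-SVP//B3LYP-D3(BJ)/def2-SVP in the gas phase, in electronic energy, above the separated molecules. Next comes a barrier of 14.2 kcal/mol at ωB97X-D/6-311+G(d,p)//B3LYP-D3(BJ)/def2-SVP in the gas phase, in electronic energy, above the separated molecules. This series closes with a barrier of 15.2 kcal/mol at ωB97X-D/def2-TZVP//B3LYP-D3(BJ)/def2-SVP in the gas phase, in electronic energy, above the separated molecules.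

Now the reaction energies. The starting number here is a reaction energy of -40.4 kcal/mol at B3LYP-D3(BJ)/def2-SVP in the gas phase, in electronic energy, between the separate, relaxed molecules of the two sides. The first single point gives a reaction energy of -43.9 kcal/mol at M06-2X/6-31G(d)//B3LYP-D3(BJ)/def2-SVP in the gas phase, in electronic energy, between the separate, relaxed molecules of the two sides. The second gives a reaction energy of -37.7 kcal/mol at M06-2X/def2-TZVP//B3LYP-D3(BJ)/def2-SVP in the gas phase, in electronic energy, between the separate, relaxed molecules of the two sides. The further series opens with a reaction energy of -46.5 kcal/mol at ωB97X-D/def2-SVP//B3LYP-D3(BJ)/def2-SVP in the gas phase, in electronic energy, between the separate, relaxed molecules of the two sides. Next comes a reaction energy of -42.1 kcal/mol at ωB97X-D/6-311+G(d,p)//B3LYP-D3(BJ)/def2-SVP in the gas phase, in electronic energy, between the separate, relaxed molecules of the two sides. This series closes with a reaction energy of -40.8 kcal/mol at ωB97X-D/def2-TZVP//B3LYP-D3(BJ)/def2-SVP in the gas phase, in electronic energy, between the separate, relaxed molecules of the two sides.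

Now the shifts of the barrier against the geometry's own level, in the same order of levels. For the first single point, going from B3LYP-D3(BJ)/def2-SVP to M06-2X/6-31G(d)//B3LYP-D3(BJ)/def2-SVP, in electronic energy in the gas phase, raises the barrier, counted from the separated molecules, by 4.0 kcal/mol. For the second, going from B3LYP-D3(BJ)/def2-SVP to M06-2X/def2-TZVP//B3LYP-D3(BJ)/def2-SVP, in electronic energy in the gas phase, raises the barrier, counted from the separated molecules, by 7.0 kcal/mol. In the further series, going from B3LYP-D3(BJ)/def2-SVP to ωB97X-D/def2-SVP//B3LYP-D3(BJ)/def2-SVP, in electronic energy in the gas phase, raises the barrier, counted from the separated molecules, by 5.0 kcal/mol. Next, going from B3LYP-D3(BJ)/def2-SVP to ωB97X-D/6-311+G(d,p)//B3LYP-D3(BJ)/def2-SVP, in electronic energy in the gas phase, raises the barrier, counted from the separated molecules, by 6.5 kcal/mol. To close the series, going from B3LYP-D3(BJ)/def2-SVP to ωB97X-D/def2-TZVP//B3LYP-D3(BJ)/def2-SVP, in electronic energy in the gas phase, raises the barrier, counted from the separated molecules, by 7.5 kcal/mol.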